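The question is which bonds change in the step `[CH:6]#[N+:2][O-:4].FC(F)[C:3](C(F)(F)F)=[O:1]>>FC(F)[C@:3]1(C(F)(F)F)[O:4][N:2]=[CH:6][O:1]1`, and what the calculation gives for its barrier in two kinds of calculation, for this step and for a next one of its class. At C3 of the ketone sit a difluoromethyl group and a trifluoromethyl group, and C3 holds a double bond to O1; the ketone has no ring. At C6 of the nitrile oxide sits one hydrogen and no other group. From C6 a triple bond runs to N2, and a single bond runs on from N2 to O4, with a formal positive charge on N2 and a formal negative charge on O4.

The step drawn here, read from left to right, is a 1,3-dipolar cycloaddition of a nitrile oxide to a carbonyl group.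

The two end atoms of the nitrile oxide, C6 and O4, take up the two atoms of the carbonyl group, C3 and O1. The pairing as drawn is carbon to oxygen at both ends. Two bonds form: C6-O1 joins the carbon that carries the hydrogen to the carbonyl oxygen, and O4-C3 joins the oxygen of the nitrile oxide to the carbonyl carbon. O1-C3 drops to a single bond, and C6-N2 drops from a triple to a double bond. Every atom on the left stands again on the right, and neither fluorinated group changes a bond as drawn.

The product holds a new ring of five atoms, running C3, O4, N2, C6, O1. C3 now bears four different neighbours, O1, O4 and the two fluorinated groups, and is drawn with one configuration. C6 bears its hydrogen, O1 and the double bond to N2, and N2 and O4 carry no formal charge.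

Both barriers are electronic energies in the gas phase, counted from the separated molecules, on geometries from B3LYP-D3(BJ)/def2-SVP.

This step's barrier is 9.6 kcal/mol at M06-2X/def2-TZVP and 7.2 kcal/mol at ωB97M-V/def2-TZVP: it moves by -2.4 kcal/mol.

Of its class 42 steps are computed alike: for them that move has a median of -3.3 kcal/mol, and eight of ten lie between -3.6 kcal/mol and -2.8 kcal/mol: this step lies over the upper end of that span.

Add the class's median to a barrier at M06-2X/def2-TZVP: in eight of ten or more of these steps the sum lay within 0.5 kcal/mol of the barrier at ωB97M-V/def2-TZVP; on a next step of the class allow for as much.

This step's own sum, 6.3 kcal/mol, misses its barrier at ωB97M-V/def2-TZVP by 0.9 kcal/mol: more than the allowance; with nothing added the two barriers lie 2.4 kcal/mol apart; this step is itself among the 42 steps counted.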